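`COc1ccccc1[C:5]1=[CH:1][CH:6]=[CH:9][C@:8]1(C)[CH:3]=O>>COc1ccccc1[C:5]1=[C:8](C)[C@@H:9]([CH:3]=O)[CH:6]=[CH:1]1`

`C[C@@:8]1([CH:3]=O)[CH:9]=[CH:6][CH:1]=[C:5]1Cl>>C[C:8]1=[C:5](Cl)[CH:1]=[CH:6][C@H:9]1[CH:3]=O`

Read from left to right, both reactions drawn here are of one class: each is a [1,5]-sigmatropic shift of an acyl group around a cyclopentadiene ring.

Both reactions share one frame: a cyclopentadiene ring of five carbon atoms with one saturated ring carbon, which bears a methyl group and a formyl group. In the 2-methoxyphenyl member and in the chloro member alike, this saturated carbon is C8, and the formyl carbon attached to it is C3. Going round the ring from C8, the atoms are C5, C1, C6 and C9, and C9 closes back onto C8. The double bonds of the ring are drawn between C5 and C1 and between C6 and C9, and C1, C6 and C9 each carry one hydrogen. In the same step, C3-C9 forms and C3-C8 breaks, so the formyl group passes from C8 to its ring neighbour C9. C8-C5 rises to a double bond, C6-C1 rises to a double bond, C9-C6 drops to a single bond and C1-C5 drops to a single bond. The one group that is changed sits on C5. The 2-methoxyphenyl member has there a benzene ring with a methoxy group on the carbon next to its point of attachment, and the chloro member has a chlorine atom. C5 is bonded directly to C8, the atom that loses the formyl group, and lies two bonds from C9, the atom that receives it. Each product is a cyclopentadiene isomeric with its reactant, in which C9 is the saturated ring carbon, bearing a hydrogen and the formyl group, C8 bears the methyl group, and C5 bears the group it started with.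

No lower barrier is named where the two lie within 1.0 kcal/mol; both media use one set of geometries, optimised in the gas phase; both members' barriers are counted from the reactant at its lowest located minimum; every barrier below is an electronic energy at B3LYP-D3(BJ)/def2-SVP.

For the 2-methoxyphenyl member the barrier in the gas phase is 15.4 kcal/mol, for the chloro member it is 14.0 kcal/mol; between the two lies a gap of 1.4 kcal/mol, the chloro member being the lower.

The 2-methoxyphenyl member comes to a barrier of 15.6 kcal/mol in a conductor-like polarizable continuum model of acetonitrile, the chloro member to one of 14.3 kcal/mol: the chloro member has the lower barrier, by 1.3 kcal/mol.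

With the change of medium the 2-methoxyphenyl member's barrier moves by +0.2 kcal/mol and the chloro member's by +0.3 kcal/mol; the gap, the chloro member's barrier less the 2-methoxyphenyl member's, goes from -1.4 kcal/mol to -1.3 kcal/mol: a move of 0.1 kcal/mol.

For the 119 pairs counted in this class, which 98 reactions make up, the same change of medium moves a barrier by 0.4 kcal/mol in the median and a pair's gap by 0.3 kcal/mol, sizes without sign; eight of ten gaps move by 0.7 kcal/mol or less; taken over the 33 pairs whose gap is called in the gas phase: the same order in the conductor-like model of acetonitrile in 28, the other order in none, too close to call in 5; the class's count takes in this pair too.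

When a further pair of the class is taken up, the gap in the gas phase carries over to the conductor-like model of acetonitrile as it is, within 0.7 kcal/mol in eight cases of ten; a barrier by itself moves by 0.4 kcal/mol in the median, more than a gap (0.3 kcal/mol) but less than twice as far; how true the continuum model is lies outside these numbers.

The gap of this pair moves by 0.1 kcal/mol, which lies within the 0.7 kcal/mol that covers eight cases of ten; the pair's order holds: the chloro member has the lower barrier in the gas phase and in the conductor-like model of acetonitrile.

How often such an estimate holds was counted on some computed cases of the class; for further cases it may hold less often.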